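The ring of atoms in which the bonds change, five atoms at the transition state, belongs to this reaction: `C/[CH:3]=[S+:1]/[O-:5].CC(C)(C)[C:9]#[CH:6]>>CC(C)(C)[C:9]1=[CH:6][O:5][S:1][C@@H:3]1C`. One partner has three reacting atoms in a row. C3 carries a methyl group and one hydrogen and is double-bonded to S1; S1 bears the formal positive charge and a single bond to O5, and O5 bears the formal negative charge. The other partner is a terminal alkyne, in which C6 carries the hydrogen, C9 carries the tert-butyl group, and a triple bond joins the two.

The three-atom partner has C3 and O5 as its ends, with S1 between them, and the alkyne has C9 and C6 as its ends. These ends can be joined in two ways, and the product as drawn has one of them: C3 is bonded to C9, and O5 is bonded to C6. The tert-butyl group therefore stands on the ring carbon next to the methyl-bearing C3, while the hydrogen-bearing C6 stands next to the ring oxygen. Reading round the product, the ring runs from C9 to C6, O5, S1 and C3 and back to C9: five atoms, one double bond and no formal charge on any atom. O5 now holds two single bonds, to S1 and C6, and S1 holds two single bonds, to O5 and C3. C3 is drawn as a defined stereocentre, with hydrogen, the methyl group, S1 and C9 around it.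

No structure was relaxed in a solvent: each number there rests on single points at the gas-phase geometries and is set against the gas phase; energies are electronic, at B3LYP-D3(BJ)/def2-SVP, the barrier counted from the complex of the two partners; 0.5 kcal/mol or less counts as about the same. The calculation finds a barrier of 22.1 kcal/mol in the gas phase for this step. The methyl group on C3 and the tert-butyl group on C9 take no part in the bonds that change. The conductor-like model raises the barrier by 1.4 kcal/mol in acetonitrile and raises it by 0.8 kcal/mol in toluene. The hydrogen on C6 stays bonded to C6 in the product as drawn. SMD raises the barrier by 0.9 kcal/mol in acetonitrile and raises it by 0.6 kcal/mol in toluene. For each solvent the two continuum models, the conductor-like one and SMD, give barriers within 0.5 kcal/mol of each other. Charges are IAO charges. The labelled atoms are C3, S1 and O5 of the three-atom partner and C9 and C6 of the alkyne, and at them C3-C9 and O5-C6 form, C3-S1 drops to a single bond, C9-C6 is drawn triple in the alkyne and double in the product, and S1-O5 is drawn single on both sides. Signs aside, the labelled atoms bear 0.44 e less charge at the transition state than at the reactant end of the path. Of every 100 steps computed alike whose labelled atoms bear over 0.10 e less charge, signs aside, at the transition state, acetonitrile in the conductor-like model lowers the barrier in 30, leaves it about the same in 35 and raises it in 35: this step is one of the 35 with the higher barrier; in SMD acetonitrile raises this step's barrier. Oxidised sulfur needs a larger basis than def2-SVP. With the geometries unchanged, a better level, ωB97M-V/def2-TZVP, gives this step a gas-phase barrier of 30.1 kcal/mol.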